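What could the forecaster see, and what was hidden? It could see the reactant `C[CH:2]([N:6]=O)[NH:5][CH3:4]`, the two products `[H]/[N:5]=[CH:2]/C` and `O=[N:6][CH3:4]`, and the list of bonds that change. It saw no length, no bond order and no energy.

What do the drawn structures alone require? In the reactant, the carbon C2 bears both the nitroso nitrogen N6 and the amine nitrogen N5, and N5 bears the methyl carbon C4. In the products, C4 sits on N6 and is gone from N5. So C4-N6 forms, C4-N5 breaks and C2-N6 breaks. C2-N5 is drawn single in the reactant and rises to a double bond in the imine. The four reacting atoms C2, N5, C4 and N6 make up a ring of four at the saddle point.

How did the reasoning go from there? The forecaster pictured the migrating methyl carbon held between two nitrogens, with both of its partial bonds expected to be long. The forecaster reasoned that a methyl shift through so small a ring should be costly. The forecaster judged that the bonds lost and the bonds made should offer no strong pull to either side, so it expected a central transition state. The forecaster thought the nitroso nitrogen a poor taker of an alkyl group, so it expected the forming bond to C4 to be still long at the transition state. The forecaster thought the bond between C2 and the nitroso nitrogen weak, and it expected that bond to be stretched a good deal there, though not yet gone. With the small ring and the missing pull, the forecaster expected a high barrier.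

What has to be known before any number can be weighed? Whose numbers they are and of what kind.

The saddle point and the energies are the RGD1 data set's: electronic energies at B3LYP-D3/TZVP in the gas phase, each side as the set optimised it, each molecule on its own. The set assigned the saddle point to this reaction with a trained classifier and reports no path followed from it at a DFT level. Bond orders (Wiberg, IAO basis) and IAO charges are ours, at B3LYP-D3(BJ)/def2-SVP on the set's geometries.

Where do the three forming and breaking bonds stand in the picture at the saddle point? The calculation gives 2.05 Å for C4-N6 and 2.18 Å for C4-N5 and 1.61 Å for C2-N6 at the transition state. What do these distances mean as bonding? The bond orders answer: the calculation gives C4-N6 with a bond order of 0.45 and C4-N5 with a bond order of 0.40, and beside them C2-N6 with a bond order of 0.75. The bond drawn as becoming double appears as C2-N5 with a bond order of 1.16.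

How much of its change has each bond made? On the methyl carbon's two bonds: C4-N6 has made 43% of its change in bond order, and C4-N5 has made 61% of its change in bond order. On the bond to the nitroso group: C2-N6 has made 21% of its change in bond order. Set against the other two: C4-N6 is further along than C2-N6 at the transition state, and C4-N5 is further along than C2-N6 at the transition state. As one figure for the whole picture: on average the three forming and breaking bonds stand at 42% of their change in bond order at the transition state.

How high does this saddle point stand? The calculation gives a 59.4 kcal/mol barrier above the reactant. And how do the two sides compare in energy? The calculation gives a reaction energy of 12.5 kcal/mol. For the back reaction it gives a reverse barrier of 47.0 kcal/mol above the separate products.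

Now the verdicts, item by item. On the position of the saddle point: the blind forecast that the transition state would be central holds: the saddle point is central. On the forming bond: the blind forecast of 2.05 Å for C4-N6 at the transition state came out exactly right, which counts as a hit. On the bond to the nitroso group: the forecast of 2.10 Å for C2-N6 came out 0.49 Å too long. On the height: the blind forecast of 58.0 kcal/mol for the barrier came out 1.4 kcal/mol too low, which counts as a hit.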